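`COC[N:4]=[N+:3]=[N-:7].c1coc(C[C:6]#[CH:9])n1>>COC[n:4]1[n:3][n:7][c:6](Cc2ncco2)[cH:9]1`

`COC[N:4]=[N+:3]=[N-:7].COCC[C:6]#[CH:9]>>COCC[c:6]1[n:7][n:3][n:4](COC)[cH:9]1`

The pair shown is made of two reactions of a single class: from left to right as drawn, a 1,3-dipolar cycloaddition of an azide to an alkyne each time.

One group separates the two reactions: the oxazol-2-yl member has an oxazol-2-yl group where the methoxymethyl member has a methoxymethyl group. On the left-hand side of each reaction stand two molecules, an azide and a terminal alkyne. The azide is the chain N4, N3, N7, with a methoxymethyl group on N4, a positive formal charge on N3 and a negative one on N7. The alkyne has its triple bond between C6 and C9; C9 bears hydrogen and C6 bears a methylene carbon. On the right-hand side of each reaction stands one molecule, a triazole with a ring of five atoms. For both members the right-hand side has two bonds that the left-hand side lacks: N4-C9 forms and N7-C6 forms. The carbon-carbon triple bond and both formal charges are gone. The changed group is attached to the methylene carbon on C6, on both sides of each reaction. It stands on no atom whose bonds change and next to none: one carbon lies between it and C6, in the alkyne and in the triazole alike.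

Which member has the lower, that is the more negative, reaction energy is said only for differences above 1.0 kcal/mol; the four reaction energies are computed at B3LYP-D3(BJ)/def2-SVP for the gas phase; right-hand side less left-hand side, taken between the separate, relaxed molecules of the two sides: that is either member's reaction energy; neither kind of energy has structures of its own: structures and harmonic frequencies are those of B3LYP-D3(BJ)/def2-SVP; each free energy is that of ideal gases at 1 atm and 298.15 K; where two molecules become one, the free motion of two is traded for vibration in one, and the entropy so lost puts the reaction energy in free energy above the electronic one.

In electronic energy, -77.8 kcal/mol is computed as the reaction energy of the oxazol-2-yl member, -76.0 kcal/mol as that of the methoxymethyl member: a difference of 1.8 kcal/mol, and the oxazol-2-yl member lies lower.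

The oxazol-2-yl member has a reaction energy of -59.7 kcal/mol in free energy, the methoxymethyl member one of -58.1 kcal/mol: the oxazol-2-yl member is lower in reaction energy by 1.6 kcal/mol.

The methoxymethyl member's reaction energy less the oxazol-2-yl member's equals the energy of an exchange on paper, in which the methoxymethyl member's reaction runs forwards and the oxazol-2-yl member's backwards.

From electronic energy to free energy, +18.1 kcal/mol is the shift of the oxazol-2-yl member's reaction energy and +17.9 kcal/mol that of the methoxymethyl member's; that takes the difference from +1.8 kcal/mol to +1.6 kcal/mol: a change of 0.2 kcal/mol.

For 420 pairs from 327 reactions of the class, the median shift of a reaction energy is 18.2 kcal/mol in size, the median change of a difference 0.4 kcal/mol; eight in ten differences change by 0.8 kcal/mol or less; a lower member is named in electronic energy in 264 pairs; in free energy that member stays lower in 225, gives way in none, and the call is too close in 39; this pair was itself counted.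

If a further pair from the class is to be judged, the difference in free energy can be put equal to the one in electronic energy, a rule that is off by 0.8 kcal/mol or less eight times out of ten; the lower member stays the lower in 225 of 264 pairs that can be ranked; for a single reaction energy the median shift is 18.2 kcal/mol, two times the difference's 0.4 kcal/mol or more; what is measured is the change of the kind of energy, not the error of the harmonic treatment.

This pair's own difference changes by 0.2 kcal/mol between the two settings, within the rule's 0.8 kcal/mol; the oxazol-2-yl member stays the lower member, in electronic energy and in free energy.

How often such an estimate holds was counted on some computed cases of the class; for further cases it may hold less often.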